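Two bonds have to be made in `[CH:5]#[N+:1][NH-:4].Brc1ccc([C:6]#[CH:7])cc1>>Brc1ccc(-[c:6]2[nH:4][n:1][cH:5][cH:7]2)cc1`: C5-C7 and N4-C6. As drawn, no bond has to be broken outright. One partner is the chain C5, N1, N4. C5 carries one hydrogen and a triple bond to N1, N1 bears the formal positive charge, and N4 bears the formal negative charge and one hydrogen. The other partner is the alkyne. C6 carries the bromophenyl ring, C7 carries one hydrogen, and a triple bond joins the two.

Each new bond links an end of one partner to an end of the other: C5 is the carbon end of the chain, and N4 is its nitrogen end. In the drawn product C6 is joined to N4 and C5 to C7, so a ring of five atoms closes: C5, N1, N4, C6, C7. This ring holds three carbons and two nitrogens, with N1 and N4 next to each other. Three old bonds stay in it: C5-N1, N1-N4 and C7-C6. The hydrogens stay where they were, on C5, N4 and C7, and the bromophenyl ring stays on C6. The bromine atom stands on that ring and takes no part in the bonds that change.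

The step drawn here, read from left to right, is a 1,3-dipolar cycloaddition of a nitrile imine to an alkyne.

Numbers come in now, and two conventions stand behind them. Here the level is B3LYP-D3(BJ)/def2-SVP in the gas phase, the energies are given in electronic energy and a barrier is counted from the complex of the two partners, unless something else is named. Further, by bond order is meant the Wiberg bond order in the IAO basis, by charge the IAO charge.

How high is the transition state that stands between the partners and the ring? The calculation finds a barrier of 11.3 kcal/mol above the complex of the two partners, in electronic energy at B3LYP-D3(BJ)/def2-SVP in the gas phase. Beside it stands a barrier of 12.8 kcal/mol above the complex of the two partners, in electronic energy at ωB97M-V/def2-TZVP//B3LYP-D3(BJ)/def2-SVP in the gas phase.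

Where on the path does it lie? 19% of the stretch of the path in which the bonds change lies before the transition state.

How far have the two forming bonds come at the transition state? Early or late is judged here by the bond orders: on average the two forming bonds have come 15% of their way at the transition state (early under 40%, late over 60%), which makes it early; the place on the way, in per cent of the stretch, is a second measure. The path runs in one stage.

The pairs to watch along the path are C5 with C7 and N4 with C6. Where do they stand as the path goes on? At 25% of the stretch of the path in which the bonds change, the electronic energy at B3LYP-D3(BJ)/def2-SVP in the gas phase is 10.7 kcal/mol above the complex of the two partners, with C5-C7 at 2.22 Å (bond order 0.33), N4-C6 at 2.45 Å (0.22).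

And where do the same pairs stand toward the close of the stretch in which the bonds change? At 99% of that stretch the energy is -91.0 kcal/mol, with C5-C7 at 1.44 Å (bond order 1.29), N4-C6 at 1.47 Å (1.15).

The point at 99% of that stretch is not the path's end: its energy stands 13.3 kcal/mol above the minimum at the product end of the path. The full step has a reaction energy that comes to -104.3 kcal/mol between the minima at the two ends of the path, in electronic energy at B3LYP-D3(BJ)/def2-SVP in the gas phase.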